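The question is how high the barrier of this step stands and how far that number moves with the kind of energy, the level and the medium.

In `COC(OC)[C:5]#[N+:8][S-:7]` a dimethoxymethyl group sits on C5, C5 is triple-bonded to N8, and S7 is the end atom on N8, with a formal positive charge on N8 and a formal negative charge on S7. In `C[C:4]#[C:9]C(F)F` a methyl group sits on C4 and a difluoromethyl group sits on C9, at the two ends of the triple bond C4-C9. The reaction as drawn is `COC(OC)[C:5]#[N+:8][S-:7].C[C:4]#[C:9]C(F)F>>COC(OC)[c:5]1[n:8][s:7][c:9](C(F)F)[c:4]1C`. The step drawn here, read from left to right, is a 1,3-dipolar cycloaddition of a nitrile sulfide to an alkyne. C5-C4 and S7-C9 are the two new bonds. The drawn product holds a five-membered ring.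

The forecaster reasoned that this dipole was intrinsically reactive. It thought the gap between its frontier orbitals and those of the polarised alkyne was small. It concluded that the barrier above the complex of the partners should be low for a cycloaddition. The overall change should be strongly downhill. The forecaster argued that a high-energy dipole and a triple bond would give way to two new sigma bonds and a heteroaromatic ring.

Barriers are counted from the complex of the two partners; unless something else is named they are given in electronic energy, in the gas phase, at ωB97M-V/def2-TZVP//B3LYP-D3(BJ)/def2-SVP. The calculation finds a barrier in electronic energy above the complex of the two partners at ωB97M-V/def2-TZVP//B3LYP-D3(BJ)/def2-SVP in the gas phase that comes to 17.2 kcal/mol. The blind forecast of 14.0 kcal/mol for the barrier in electronic energy above the complex of the two partners at ωB97M-V/def2-TZVP//B3LYP-D3(BJ)/def2-SVP in the gas phase came out 3.2 kcal/mol too low.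

Zero-point energy comes first, with a barrier in electronic energy with zero-point energy above the complex of the two partners at ωB97M-V/def2-TZVP//B3LYP-D3(BJ)/def2-SVP in the gas phase that comes to 17.2 kcal/mol. Enthalpy is next, and here the saddle point has a barrier in enthalpy above the complex of the two partners at ωB97M-V/def2-TZVP//B3LYP-D3(BJ)/def2-SVP in the gas phase that comes to 16.4 kcal/mol. Free energy then brings a barrier in free energy (harmonic, 1 atm) above the complex of the two partners at ωB97M-V/def2-TZVP//B3LYP-D3(BJ)/def2-SVP in the gas phase that comes to 19.0 kcal/mol. The treatment of low modes after Grimme gives each vibration an entropy between that of a harmonic oscillator and that of a free rotor, closer to the rotor the softer the vibration, while zero-point energy and enthalpy stay harmonic. That treatment yields a barrier in free energy (low modes after Grimme, 1 atm) above the complex of the two partners at ωB97M-V/def2-TZVP//B3LYP-D3(BJ)/def2-SVP in the gas phase that comes to 18.3 kcal/mol. The standard state is the final change, and it brings a barrier in free energy (harmonic, 1 M) above the complex of the two partners at ωB97M-V/def2-TZVP//B3LYP-D3(BJ)/def2-SVP in the gas phase that comes to 19.0 kcal/mol. Its counterpart with the softened modes is a barrier in free energy (low modes after Grimme, 1 M) above the complex of the two partners at ωB97M-V/def2-TZVP//B3LYP-D3(BJ)/def2-SVP in the gas phase that comes to 18.3 kcal/mol.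

Turning to other levels, the barrier in electronic energy above the complex of the two partners in the gas phase, always with the saddle point and the minima on both sides as optimised at B3LYP-D3(BJ)/def2-SVP, comes to 16.1 kcal/mol at B3LYP-D3(BJ)/def2-SVP, 15.4 kcal/mol at B3LYP-D3(BJ)/def2-TZVP, 18.2 kcal/mol at M06-2X/def2-TZVP, 18.8 kcal/mol at ωB97X-D/def2-TZVP and 17.2 kcal/mol at ωB97M-V/def2-TZVP. Against the geometry's own level, in electronic energy in the gas phase, the change from B3LYP-D3(BJ)/def2-SVP to B3LYP-D3(BJ)/def2-TZVP//B3LYP-D3(BJ)/def2-SVP moves the barrier, counted from the complex of the two partners, by 0.7 kcal/mol, which counts as about the same. Next in the series, in electronic energy in the gas phase, the change from B3LYP-D3(BJ)/def2-SVP to M06-2X/def2-TZVP//B3LYP-D3(BJ)/def2-SVP raises the barrier, counted from the complex of the two partners, by 2.0 kcal/mol. Closing the comparison of levels, in electronic energy in the gas phase, the change from B3LYP-D3(BJ)/def2-SVP to ωB97X-D/def2-TZVP//B3LYP-D3(BJ)/def2-SVP raises the barrier, counted from the complex of the two partners, by 2.7 kcal/mol.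

The medium is the final thing varied, and going from the gas phase to a conductor-like polarizable continuum model of acetonitrile at B3LYP-D3(BJ)/def2-SVP, in electronic energy, moves the barrier, counted from the complex of the two partners, by 0.4 kcal/mol, which counts as about the same. With the second model of that solvent, going from the gas phase to the SMD (solvation model based on density) continuum model of acetonitrile at B3LYP-D3(BJ)/def2-SVP, in electronic energy, moves the barrier, counted from the complex of the two partners, by 0.8 kcal/mol, which counts as about the same. For the other solvent, going from the gas phase to a conductor-like polarizable continuum model of toluene at B3LYP-D3(BJ)/def2-SVP, in electronic energy, moves the barrier, counted from the complex of the two partners, by 0.2 kcal/mol, which counts as about the same. Its second model completes the series, and going from the gas phase to the SMD (solvation model based on density) continuum model of toluene at B3LYP-D3(BJ)/def2-SVP, in electronic energy, moves the barrier, counted from the complex of the two partners, by 0.9 kcal/mol, which counts as about the same.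

The step shows a -71.8 kcal/mol reaction energy in electronic energy between the minima at the two ends of the path at B3LYP-D3(BJ)/def2-SVP in the gas phase. The path ends with a -80.9 kcal/mol reaction energy in electronic energy between the minima at the two ends of the path at ωB97M-V/def2-TZVP//B3LYP-D3(BJ)/def2-SVP in the gas phase. The blind forecast of -70.0 kcal/mol for the reaction energy in electronic energy between the minima at the two ends of the path at ωB97M-V/def2-TZVP//B3LYP-D3(BJ)/def2-SVP in the gas phase came out 10.9 kcal/mol too high.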